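Student: How high is the barrier for this formyl shift with ring closure, and how near did a guess from the drawings alone come?

Let me begin with what the forecaster could see, and what it could not. It saw the drawn reactant `C[C:2](C)(N/[CH:8]=[CH:7]\N)[CH:6]=O` and the drawn product `C[C:2]1(C)N[C@@H:8]1[C@H:7](N)[CH:6]=O`. It was also told which bonds change, and which method and medium were in use. It saw no energy, no length and no optimised geometry.

The drawings themselves say this. C2 carries two methyl groups, the aldehyde carbon C6 and a nitrogen. That nitrogen is bonded to C8, C8 is double-bonded to C7, and C7 bears an amino group. In the product, C2, the nitrogen and C8 make up a three-membered ring, and the aldehyde carbon sits on C7. Read bond by bond: C2-C8 forms, C6-C7 forms, C2-C6 breaks, and C8-C7 drops to a single bond.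

Now the reasoning from the structures. The forecaster reasoned that both nitrogen groups would push electron density into the carbon framework. It thought that C7 would then reach for the aldehyde carbon, and that C8 would pair with a positive centre developing at C2. The two methyl groups were expected to steady that centre. Against this, the forecaster argued that a carbon-carbon single bond at a quaternary carbon would have to be given up while a small ring closes in the same motion. It expected the required geometry to be contorted, so it expected an expensive step. For the saddle point, the forecaster pictured the old bond as stretched but not yet severed. It expected the ring-closing contact to be the longer of the two, since it thought that closure would trail the stretching of the old bond. It judged that the whole event would still be synchronous enough for a central transition state.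

Then to the computed structure. At the saddle point the reacting atoms form a ring of four atoms, C2, C8, C7 and C6. The ring-closing contact comes out as C2-C8 measuring 1.90 Å at the transition state. The forecast of 2.25 Å for C2-C8 is 0.35 Å longer than the calculated value. For the bond to the aldehyde carbon, the optimised geometry has C2-C6 measuring 1.99 Å. On this second distance, the forecast of 2.10 Å for C2-C6 is 0.11 Å longer than the calculated value and counts as a hit. The guess that the ring-closing contact would be the longer of the two does not hold: it comes out the shorter.

The energy needs a convention before it can be quoted: unless something else is named, an energy here is an electronic energy at M06-2X/def2-TZVP on geometries from B3LYP-D3(BJ)/def2-SVP in the gas phase, and a barrier is counted from the minimum at the reactant end of the path. The calculation finds a barrier in electronic energy above the minimum at the reactant end of the path at M06-2X/def2-TZVP//B3LYP-D3(BJ)/def2-SVP in the gas phase that comes to 72.0 kcal/mol. As for the height of the climb, the blind forecast of 36.0 kcal/mol for the barrier in electronic energy above the minimum at the reactant end of the path at M06-2X/def2-TZVP//B3LYP-D3(BJ)/def2-SVP in the gas phase lies 36.0 kcal/mol under the calculated value.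

What remains is how far the bonds have come at the top. A word on the terms: the bond orders are of Wiberg's kind, in the IAO basis and the charges are IAO charges, at B3LYP-D3(BJ)/def2-SVP. Bond by bond, C2-C8 stands at 30% of its change in bond order at the transition state, and C6-C7 stands at 65% of its change in bond order. For the bond being given up, C2-C6 stands at 45% of its change in bond order. On average the three forming and breaking bonds stand at 47% of their change in bond order. Concerning the place of the saddle point on the path, the blind forecast that the transition state would be central holds: the saddle point is central.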